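I start from the drawing: `C[c:5]1nc[cH:1][n:4][n:7]1.c1cc(C[C:2]#[CH:9])co1>>C[c:5]1nc[cH:1][c:2](Cc2ccoc2)[cH:9]1.[N:4]#[N:7]`. Partner A is `C[c:5]1nc[cH:1][n:4][n:7]1`, which bears C1, N4, C5 and N7, and partner B is `[CH:9]#[C:2]Cc1ccoc1`, which bears C2 and C9. I begin with the frontier orbitals. Partner A has the HOMO of partner A at -6.4 eV at B3LYP-D3(BJ)/def2-SVP and the LUMO of partner A at -2.1 eV at B3LYP-D3(BJ)/def2-SVP. Partner B has the HOMO of partner B at -6.3 eV at B3LYP-D3(BJ)/def2-SVP and the LUMO of partner B at 0.1 eV at B3LYP-D3(BJ)/def2-SVP. Which pairing of filled and empty orbitals has the narrower gap? The gap from the HOMO of partner A to the LUMO of partner B at B3LYP-D3(BJ)/def2-SVP, 6.5 eV, is larger than the gap from the HOMO of partner B to the LUMO of partner A at B3LYP-D3(BJ)/def2-SVP, 4.2 eV. I note that and turn to the atoms.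

Partner A is a six-membered ring with three nitrogens. C5 and C1 stand across the ring from each other, joined on one side through N7 and N4. The methyl group stands on C5, and C1 bears a hydrogen. In partner B, C2 and C9 are the two alkyne carbons. C9 bears a hydrogen, and C2 carries the methylene link to the furan ring. C5-C9 and C1-C2 must form. C5-N7 and N4-C1 must break. N4 and N7 leave as dinitrogen.

As drawn, from left to right, this step is a Diels-Alder reaction of a triazine or pyridazine with an alkyne in which dinitrogen leaves in the same kinetic step. From the saddle point the path followed at this level leads down to the aromatic ring and dinitrogen; at the bicyclic adduct's geometry, far below the saddle point, it crosses a nearly flat shelf, falling only a little, without stopping at a minimum: on this path cycloaddition and loss of dinitrogen are one step.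

Now I go to the saddle point and ask four things. How long are the four bonds there? How far has each one come? Do the two new bonds move as a pair? Do the two breaking bonds do the same?

The optimised structure has C5-C9 at 2.14 Å and C1-C2 at 2.19 Å and C5-N7 at 1.39 Å and N4-C1 at 1.38 Å at the transition state. For progress I need a scale, and I fix it now: the bond orders are of Wiberg's kind, in the IAO basis and the charges are IAO charges, at B3LYP-D3(BJ)/def2-SVP. On that scale, C5-C9 has made 26% of its change in bond order at the transition state, and C1-C2 has made 24% of its change in bond order. On the breaking side, C5-N7 has made 16% of its change in bond order, and N4-C1 has made 15% of its change in bond order. Each pair has its own answer: along the path C5-C9 and C1-C2 change together, and along the path C5-N7 and N4-C1 change together. How do the pairs relate along the path? The path runs in two stages through a single transition state, with no minimum between them. Where does the saddle point lie between the two ends? The four forming and breaking bonds have made 20% of their change in bond order on average at the transition state, and the transition state is early.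

Back to the orbital gap. Which partner gives electrons at this point? Partner B has given up 0.05 e of charge at the transition state, and partner A has taken up 0.05 e of charge at the transition state.

Now I ask how high the climb is. The level is ωB97M-V/def2-TZVP//B3LYP-D3(BJ)/def2-SVP in the gas phase, the energies are given in electronic energy and a barrier is counted from the complex of the two partners, unless something else is named. The calculation puts the step at a 28.1 kcal/mol barrier at ωB97M-V/def2-TZVP//B3LYP-D3(BJ)/def2-SVP in the gas phase, in electronic energy, above the complex of the two partners.

What does it cost to bend each partner into shape? The electronic distortion energy of partner A at B3LYP-D3(BJ)/def2-SVP in the gas phase, 22.0 kcal/mol, is larger than that of partner B, 13.0 kcal/mol. I set those costs against the attraction between the bent partners. The 22.0 kcal/mol of electronic energy to distort partner A, the 13.0 kcal/mol of electronic energy to distort partner B and the electronic interaction energy of -17.2 kcal/mol between them add up to the barrier of 17.8 kcal/mol in electronic energy above the separated molecules at B3LYP-D3(BJ)/def2-SVP in the gas phase.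

One question remains: where does the step end? It ends at a reaction energy of -96.1 kcal/mol at ωB97M-V/def2-TZVP//B3LYP-D3(BJ)/def2-SVP in the gas phase, in electronic energy, between the minima at the two ends of the path.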